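`C[Si](C)(C)[C:2](C)=[N+:6]=[N-:8].Cl[C:5]#[CH:9]`

On one side of this reaction a carbon, C2, carries a methyl group and a trimethylsilyl group and is double-bonded to N6, which is double-bonded in turn to the terminal N8. N6 bears the formal plus charge and N8 the formal minus charge. On the other side stands an alkyne: C5 holds a chlorine, C9 holds a hydrogen, and a triple bond joins the two carbons. The reaction as drawn is `C[Si](C)(C)[C:2](C)=[N+:6]=[N-:8].Cl[C:5]#[CH:9]>>C[Si](C)(C)[C@:2]1(C)[N:6]=[N:8][C:5](Cl)=[CH:9]1`.

Which ends of the two partners meet? In the drawn product C2 is bonded to C9 and N8 is bonded to C5. The carbon with the chlorine therefore ends up next to nitrogen, and the carbon with the hydrogen ends up next to the carbon that holds the silicon. Two bonds form, C2-C9 and N8-C5, in the same step.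

What becomes of the bonds already present? C2-N6 drops to a single bond. C9-C5 drops from a triple to a double bond. The product carries no formal charges.

Does any group leave? None does. The methyl group and the trimethylsilyl group stay on C2, the chlorine stays on C5 and the hydrogen stays on C9, so every atom of both partners reappears in the product.

What shape results? The drawn product is a ring of five atoms, running C2, N6, N8, C5, C9 and back to C2. C2 now has four different neighbours: the methyl group, the trimethylsilyl group, N6 and C9. It is a stereocentre of the product. The reacting atoms form a ring of five atoms at the saddle point.

How high is the barrier on the way to this ring?

No structure was relaxed in a solvent: each number there rests on single points at the gas-phase geometries and is set against the gas phase; energies are electronic, at B3LYP-D3(BJ)/def2-SVP, the barrier counted from the complex of the two partners; 0.5 kcal/mol or less counts as about the same.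

The calculation gives this step a barrier of 15.7 kcal/mol in the gas phase.

In acetonitrile the conductor-like model lowers the barrier by 0.3 kcal/mol and SMD lowers it by 1.2 kcal/mol: the first counts as about the same as in the gas phase.

In toluene the conductor-like model lowers the barrier by 0.1 kcal/mol and SMD lowers it by 0.8 kcal/mol: the first counts as about the same as in the gas phase.

Acetonitrile and toluene leave the barrier about where the other does, 0.2 kcal/mol apart, both in the conductor-like model.

The charges are IAO charges.

The labelled atoms are C2, N6 and N8 of the diazo unit and C5 and C9 of the alkyne: C2-C9 and N8-C5 form between them, C2-N6 drops to a single bond and C9-C5 drops from a triple to a double bond.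

The labelled atoms bear 0.21 e less charge, whatever its sign, at the transition state than at the reactant end of the path.

Of every 100 steps computed alike whose labelled atoms bear over 0.10 e less charge, signs aside, at the transition state, acetonitrile in the conductor-like model lowers the barrier in 31, leaves it about the same in 35 and raises it in 34: this step is one of the 35 with about the same barrier; in SMD acetonitrile lowers this step's barrier.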